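What could the forecaster see here, and what not? It had the drawn structures, the bonds that change, the level and the medium; it had no number of the calculation.

The step as drawn is `O=[S@:9]1[CH2:7][CH:6]=[CH:1][C@H:3](c2cccc(Cl)c2)[O:4]1>>O=[S:9]=[O:4].Clc1cccc(/[CH:3]=[CH:1]/[CH:6]=[CH2:7])c1`. As drawn, from left to right, this step is a retro-hetero-Diels-Alder loss of sulfur dioxide from a sultine to a diene.

The drawing settles a good deal. The six-membered ring of the reactant runs S9, O4, C3, C1, C6, C7 and back to S9. S9 carries a second oxygen, C3 carries the chlorophenyl group, and C7 is a methylene end. C7-S9 and C3-O4 break. C6-C1 drops to a single bond, C7-C6 and C1-C3 rise to double bonds, and O4-S9 gains double-bond character. The drawing leaves open how long the two breaking bonds are at the saddle point, where that point stands on the path, and how high it lies.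

The forecaster reasoned that the carbon-sulfur bond was intrinsically longer and weaker, so C7-S9 should be the longer of the two partial bonds at the saddle point. The forecaster expected the chlorophenyl group to conjugate with the developing diene as the carbon-oxygen bond stretched. For each bond it guessed one distance. The forecaster argued that the same conjugation should help the barrier. The forecaster judged the reaction roughly thermoneutral in electronic energy, so the transition state should lie near the middle of the path.

The geometry of the saddle point comes next. How long is the carbon-sulfur bond there? The path opens with C7-S9 at 1.85 Å at the reactant end of the path, and the calculation then has C7-S9 at 2.18 Å at the transition state. The forecast of 2.35 Å for C7-S9 is 0.17 Å longer than the calculated value.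

And the carbon-oxygen bond? Its values are C3-O4 at 1.44 Å at the reactant end of the path and C3-O4 at 1.97 Å at the transition state. The forecast of 2.05 Å for C3-O4 is 0.08 Å longer than the calculated value and counts as a hit.

A distance is one measure; what has to be known next is the bond order. The bond orders are of Wiberg's kind, in the IAO basis and the charges are IAO charges, at B3LYP-D3(BJ)/def2-SVP. The optimised saddle point has a C7-S9 bond order of 0.50 at the transition state and a C3-O4 bond order of 0.39. Along the carbon chain it shows a C7-C6 bond order of 1.31, a C1-C3 bond order of 1.29 and a C6-C1 bond order of 1.54. Between sulfur and the ring oxygen stands an O4-S9 bond order of 1.08.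

How far has each breaking bond come on its own way? C7-S9 has made 43% of its change in bond order, and C3-O4 has made 58% of its change in bond order. The two breaking bonds have made 50% of their change in bond order on average. As to the place of the saddle point on the path, the blind forecast that the transition state would be central holds: the saddle point is central.

Does charge move on the way there? The ring oxygen appears as O4 with a charge of -0.57 e at the reactant end of the path and O4 with a charge of -0.68 e at the transition state. Sulfur appears as S9 with a charge of 1.25 e at the reactant end of the path and S9 with a charge of 1.26 e at the transition state.

That leaves the energy. Energies are given in electronic energy at ωB97M-V/def2-TZVP//B3LYP-D3(BJ)/def2-SVP in the gas phase, unless something else is named, and a barrier is counted from the reactant at its lowest located minimum. What does the whole step cost? The calculation has a reaction energy of 6.3 kcal/mol in electronic energy between the separate, relaxed molecules of the two sides at ωB97M-V/def2-TZVP//B3LYP-D3(BJ)/def2-SVP in the gas phase.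

How high is the saddle point, and does a surrounding medium alter that height? Going from the gas phase to the SMD (solvation model based on density) continuum model of acetonitrile at B3LYP-D3(BJ)/def2-SVP, in electronic energy, moves the barrier, counted from the reactant at its lowest located minimum, by 0.3 kcal/mol, which counts as about the same. Going from the gas phase to the SMD (solvation model based on density) continuum model of toluene at B3LYP-D3(BJ)/def2-SVP, in electronic energy, moves the barrier, counted from the reactant at its lowest located minimum, by 0.1 kcal/mol, which counts as about the same.

And what does the choice of method do? With the saddle point and the minima on both sides kept as optimised at B3LYP-D3(BJ)/def2-SVP, the barrier in electronic energy above the reactant at its lowest located minimum in the gas phase comes to 15.8 kcal/mol at B3LYP-D3(BJ)/def2-SVP, 25.4 kcal/mol at M06-2X/6-31G(d), 21.7 kcal/mol at M06-2X/def2-TZVP, 21.0 kcal/mol at PBE0-D3(BJ)/def2-SVP and 21.6 kcal/mol at ωB97M-V/def2-TZVP. The blind forecast of 27.0 kcal/mol for the barrier in electronic energy above the reactant at its lowest located minimum at ωB97M-V/def2-TZVP//B3LYP-D3(BJ)/def2-SVP in the gas phase lies 5.4 kcal/mol over the calculated value.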